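How high is the barrier when one aromatic ring has to swing past its neighbour? We turn to the drawing and begin with `[c:6]1(-[c:5]2[c:7](c(nc3n(nc([c:1]23)[CH3:8])-c2ccccc2)-c2ccc(CC)cc2)C#N)[cH:4]ccc[c:2]1C`, compound P. Here C5-C6 joins a benzene ring to a pyridine ring, and that pyridine is fused to a pyrazole carrying a phenyl group on nitrogen, with an ethylphenyl group further along its edge. The energies and structures are those of the neural network potential OrbMol v2. We take up the pen and walk round the bond. Of the four atoms beside the axis of compound P, C1 belongs to a fused ring, C7 bears a cyano group, C2 bears a methyl group and C4 bears a hydrogen. We now rotate the benzene ring on the board. In the flat form of compound P C1 lines up with C4, and C7 with C2. In the form it leaves the angle between the two ring planes of compound P is about 80°, at the transition state 8°, in the form it reaches about 75°. On the edge where C1 of compound P faces C4, the closest contact at the saddle point is H8···H4 at 2.08 Å.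

Next on the board goes `c1c(-c2[cH:9][c:10](-[c:16]3[n:13]([CH3:12])cc[cH:14]3)[c:15](C#N)c([nH]2)=O)ccc(c1)Br`, compound Q. Its C16-C10 bond joins a pyrrole ring to a pyridone ring, and the pyridone holds a bromophenyl group on the carbon beside its ring nitrogen. Of the four atoms beside the axis of compound Q, C14 bears a hydrogen, N13 bears a methyl group, C9 bears a hydrogen and C15 bears a cyano group. We turn the pyrrole the same way. At the transition state N13 of compound Q faces C9 and C14 faces C15. The twist about C16-C10 of compound Q goes from about 45° in the form it leaves to 0° in the transition state and to about 45° in the form it reaches. Where N13 of compound Q passes C9, H12···H9 closes to 2.00 Å at the saddle.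

The last drawing is `C(#N)c1ccc(cc1)C#C[C@](c1n(C)cnc1)(c1cc[c:19](C#N)[c:17](-[c:23]2[cH:18]ccc[c:22]2[CH3:21])[cH:20]1)O`, compound R. Its C23-C17 bond joins a benzene ring to a second benzene ring, and elsewhere on the ring holding C17 sits a single carbon with a hydroxyl group, an imidazole ring and an alkyne arm that ends in a cyanophenyl group. Next to the axis of compound R, C19 bears a cyano group, C20 bears a hydrogen, C22 bears a methyl group and C18 bears a hydrogen. We send the ring holding C23 round as well. In the flat form of compound R C22 lines up with C20, and C18 with C19. The twist about C23-C17 of compound R is about 60° in the form it leaves, 0° in the transition state and about 60° in the form it reaches. Where C22 of compound R passes C20, the nearest approach is H21···H20 at 1.89 Å.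

Each shows a turn around the bond between two aromatic rings, through the flat form. We now have the full set on the board, and the question sharpens. Which barrier stands highest, and which lowest? The potential approximates ωB97M-V with def2-TZVPD. We write the energies down in the order of the drawings. Gas-phase electronic energy is meant, measured from the first minimum. The first entry on the board is a saddle point 30.9 kcal/mol above the start for compound P. A single starting conformer stands behind each barrier. We add the end point beside it. The end of compound P lies at 0.1 kcal/mol against the start, which counts as level. The second entry is a barrier of 4.9 kcal/mol for compound Q. The end minus the start of compound Q comes to 0.0 kcal/mol, and the two count as level. The third entry is a barrier of 12.9 kcal/mol for compound R. The end of compound R lies at 0.4 kcal/mol against the start, which counts as level. We now sort the column. From the lowest barrier to the highest the order is compound Q, compound R, compound P. We draw a line under that order and leave the structures in view. The molecules differ in more than the groups next to the axis. One last note goes in the margin. A single transition state was computed for each molecule, and more may exist.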